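One bond has to be made and one has to be broken in `C[C:7]#[C:6][C@@H:8]1[NH:2][CH2:3]1>>C[C:7]1=[C:6]=[CH:8][NH:2][CH2:3]1`: C7-C3 and C8-C3 respectively. By its class are meant the steps of two public data sets, computed anew, that share its pattern of bonds formed, broken and changed in order between the same elements. The reactant is an aziridine, a three-membered ring of N2, C3 and C8. N2 carries a hydrogen and is bonded to both ring carbons. C3 is a methylene carbon, with two hydrogens and bonds to N2 and C8. C8 is a stereocentre: beside its two ring bonds it bears one hydrogen and the propynyl group, attached through C6. Within that group C6 and C7 are joined by the triple bond, and C7 bears the methyl group. The atoms at the ends of the two bonds named are thus C3, common to both, C8 in the ring, and C7, the alkyne carbon that is not attached to C8. C8-C3 is a bond of the ring, so its loss opens the aziridine, and C3 stays attached to N2 with its two hydrogens. The new bond C7-C3 closes a five-membered ring of C7, C6, C8, N2 and C3, with the methyl group still on C7. C7-C6, a triple bond in the reactant, is drawn as a double bond in the product, where C6 is the central carbon of an allene inside the ring, with a double bond on either side and no substituent. C8 bears its hydrogen between its two ring neighbours, and the stereocentre is gone. Reactant and product are isomers. Barriers from the minimum at the reactant end of the path, in electronic energy, in the gas phase, on geometries optimised at B3LYP-D3(BJ)/def2-SVP. This step's barrier is 75.4 kcal/mol at M06-2X/def2-TZVP and 73.8 kcal/mol at ωB97M-V/def2-TZVP: it moves by -1.6 kcal/mol. The 32 steps of its class computed alike show +1.2 kcal/mol in the median for that change, eight of ten between -1.4 kcal/mol and +1.7 kcal/mol: this step lies under the lower end of that span. The barrier at M06-2X/def2-TZVP with the class's median added came within 2.6 kcal/mol of the barrier at ωB97M-V/def2-TZVP in eight of ten or more of these steps: allow for as much on a next step of the class. For this step the sum is 76.6 kcal/mol and the barrier at ωB97M-V/def2-TZVP 73.8 kcal/mol: 2.8 kcal/mol apart, outside the allowance; taken as it is, the barrier at M06-2X/def2-TZVP misses that at ωB97M-V/def2-TZVP by 1.6 kcal/mol; this step is one of the 32 steps counted.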